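We start from what sits on the reacting atoms in `COC(OC)/[C:2](=[CH:4]/[C:7](C)=[N:3]/C)[CH3:9]>>COC(OC)[C:2](/[CH:4]=[C:7](/C)[NH:3]C)=[CH2:9]`. C9 is a methyl carbon on C2, and H9 is one of its hydrogens. C2 also carries the dimethoxymethyl group and is double-bonded to C4, which bears one hydrogen. C4 is joined to C7, the imine carbon, which holds a methyl group of its own. N3, double-bonded to C7, carries a methyl group as well. Reading across the arrow, H9-C9 breaks and H9-N3 forms. C9-C2 rises to a double bond, C4-C7 rises to a double bond, C2-C4 drops to a single bond and C7-N3 drops to a single bond.

As drawn, from left to right, this step is a [1,5] sigmatropic shift of hydrogen from a methyl group, cis to the imine carbon and facing the lone pair of nitrogen, to the nitrogen of a 1-azadiene, giving a dienamine.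

How high should that climb be? From the structures one would expect a demanding process. The forecaster reasoned that a strong carbon-hydrogen bond of a methyl group would have to break as the new bond to nitrogen came into being. The forecaster expected the methyl group on C7 and the dimethoxymethyl group on C2 to raise the cost of reaching the cyclic arrangement.

And where should the step end? The forecaster reasoned that both sides would be conjugated. It argued that the carbon-nitrogen double bond of an imine would outweigh a carbon-carbon double bond plus a nitrogen-hydrogen bond. It thought the product would gain only a terminal double bond at C2-C9. It concluded that the product should lie above the reactant.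

Now we turn to the calculation. For everything that comes next, the level is ωB97M-V/def2-TZVP//B3LYP-D3(BJ)/def2-SVP in the gas phase, the energies are given in electronic energy and a barrier is counted from the reactant at its lowest located minimum, unless something else is named. Starting from the bare electronic energy, the calculation offers a barrier that comes to 26.8 kcal/mol in electronic energy above the reactant at its lowest located minimum at ωB97M-V/def2-TZVP//B3LYP-D3(BJ)/def2-SVP in the gas phase. The blind forecast of 34.0 kcal/mol for the barrier in electronic energy above the reactant at its lowest located minimum at ωB97M-V/def2-TZVP//B3LYP-D3(BJ)/def2-SVP in the gas phase proved 7.2 kcal/mol too high.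

Let us walk through the kinds of energy. With zero-point energy in place we have a barrier that comes to 24.2 kcal/mol in electronic energy with zero-point energy above the reactant at its lowest located minimum at ωB97M-V/def2-TZVP//B3LYP-D3(BJ)/def2-SVP in the gas phase. Going on to enthalpy, we write a barrier that comes to 23.4 kcal/mol in enthalpy above the reactant at its lowest located minimum at ωB97M-V/def2-TZVP//B3LYP-D3(BJ)/def2-SVP in the gas phase. The free energy of activation is the enthalpy of activation minus temperature times the entropy of activation, the quantity a rate constant answers to. In its harmonic form we write a barrier that comes to 25.6 kcal/mol in free energy (harmonic, 1 atm) above the reactant at its lowest located minimum at ωB97M-V/def2-TZVP//B3LYP-D3(BJ)/def2-SVP in the gas phase. The treatment of the low modes comes next, and here we have a barrier that comes to 25.2 kcal/mol in free energy (low modes after Grimme, 1 atm) above the reactant at its lowest located minimum at ωB97M-V/def2-TZVP//B3LYP-D3(BJ)/def2-SVP in the gas phase. Switching the standard state, we record a barrier that comes to 25.6 kcal/mol in free energy (harmonic, 1 M) above the reactant at its lowest located minimum at ωB97M-V/def2-TZVP//B3LYP-D3(BJ)/def2-SVP in the gas phase. Its counterpart for the low modes is a barrier that comes to 25.2 kcal/mol in free energy (low modes after Grimme, 1 M) above the reactant at its lowest located minimum at ωB97M-V/def2-TZVP//B3LYP-D3(BJ)/def2-SVP in the gas phase.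

What about the starting point of the count? The path has a minimum of its own at the reactant end, and from that zero we have a barrier that comes to 26.8 kcal/mol in electronic energy above the minimum at the reactant end of the path at ωB97M-V/def2-TZVP//B3LYP-D3(BJ)/def2-SVP in the gas phase.

Where does the step lead? We find a 0.5 kcal/mol reaction energy in electronic energy between the reactant and the product, each at its lowest located minimum at ωB97M-V/def2-TZVP//B3LYP-D3(BJ)/def2-SVP in the gas phase. The blind forecast of 3.0 kcal/mol for the reaction energy in electronic energy between the reactant and the product, each at its lowest located minimum at ωB97M-V/def2-TZVP//B3LYP-D3(BJ)/def2-SVP in the gas phase proved 2.5 kcal/mol too high. We also write a -0.1 kcal/mol reaction energy in electronic energy between the minima at the two ends of the path at ωB97M-V/def2-TZVP//B3LYP-D3(BJ)/def2-SVP in the gas phase. The calculation adds a -0.4 kcal/mol reaction energy in electronic energy between the minima at the two ends of the path at B3LYP-D3(BJ)/def2-SVP in the gas phase.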